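Look at the groups beside the reacting atoms in this reaction: `CC(C)(C)C=[C:8]=[O:6].CO[CH:7]=[C:3]=O>>CO[C@@H:7]1/[C:8](=C/C(C)(C)C)[O:6][C:3]1=O`. The step drawn here, read from left to right, is a [2+2] cycloaddition of two ketenes to a 4-alkylidene beta-lactone (the diketene type).

What does each molecule bring? On the left stands a ketene with a tert-butyl group on its terminal carbon, which also carries a hydrogen. That carbon is joined by a double bond to C8, and C8 is joined by a double bond to O6. Beside it stands a second ketene, in which C7 bears a methoxy group and a hydrogen. C7 is joined by a double bond to C3, and C3 is joined by a double bond to its own oxygen, which carries no label.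

Which atoms meet? C7 of the methoxy ketene bonds to C8 of the tert-butyl ketene, and the new bond C7-C8 forms. O6 of the tert-butyl ketene bonds to C3 of the methoxy ketene, and the new bond C3-O6 forms. Two bonds form and none breaks. C7-C3 drops to a single bond, and C8-O6 drops to a single bond.

What is new in the product? A four-membered ring of C7, C8, O6 and C3. C3 now bears its unlabelled oxygen as a carbonyl group outside the ring, C8 bears an outside double bond to the carbon with the tert-butyl group, and C7 is a stereocentre with its methoxy group and hydrogen.

Counted from the separated molecules: electronic energies, gas phase, geometries from B3LYP-D3(BJ)/def2-SVP throughout. At B3LYP-D3(BJ)/def2-SVP this step's barrier is 12.3 kcal/mol, at ωB97M-V/def2-TZVP 15.2 kcal/mol: a move by +2.9 kcal/mol. Eight of ten of the 266 steps of its class computed alike show a move between +0.7 kcal/mol and +3.4 kcal/mol, with a median of +2.4 kcal/mol: this step lies inside that span. What to allow for on a next step of this class computed alike: 1.7 kcal/mol around the barrier at B3LYP-D3(BJ)/def2-SVP with the class's median added, as in eight of ten or more of these steps. Tried on this step: 14.7 kcal/mol expected, 15.2 kcal/mol found at ωB97M-V/def2-TZVP: off by 0.5 kcal/mol, inside the allowance.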